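`Br[C:2]#[N+:3][O-:9].CO/[CH:4]=[CH:1]/C=O`

The ring of five reacting atoms at the transition state runs C2, N3, O9, C4, C1 in the reaction `Br[C:2]#[N+:3][O-:9].CO/[CH:4]=[CH:1]/C=O>>CO[C@H:4]1[O:9][N:3]=[C:2](Br)[C@@H:1]1C=O`. The left-hand partner, `[O-:9][N+:3]#[C:2]Br`, is a nitrile oxide: C2 carries the bromine and a triple bond to N3, N3 bears a formal positive charge, and O9 bears a formal negative charge. The right-hand partner, `CO/[CH:4]=[CH:1]/C=O`, has a carbon-carbon double bond between C4 and C1, drawn trans; C4 carries the methoxy group and C1 carries the aldehyde group.

The structures already show what has to happen. The chain C2, N3, O9 has two ends, and the double bond has two carbons, so two pairings can close a five-membered ring. The product `CO[C@H:4]1[O:9][N:3]=[C:2](Br)[C@@H:1]1C=O` shows the pairing that joins C2 to C1 and O9 to C4. Two bonds form in this one step, and the two partners become a single ring of O9, N3, C2, C1 and C4. The ring keeps one double bond, between N3 and C2, and N3 and O9 stay joined by a single bond as drawn. The formal charges on N3 and O9 are absent from the product. The bromine stays on C2, and the aldehyde group stays on C1, outside the ring. The methoxy group stays on C4, which ends up bonded to two oxygen atoms. C4 and C1 each keep one hydrogen and, with four different neighbours, are stereocentres in the product. The calculation finds a transition state in which the aldehyde's carbonyl group is s-cis to the reacting C1-C4 double bond.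

No structure was relaxed in a solvent: each number there rests on single points at the gas-phase geometries and is set against the gas phase; energies are electronic, at B3LYP-D3(BJ)/def2-SVP, the barrier counted from the complex of the two partners; 0.5 kcal/mol or less counts as about the same. The calculation gives this cycloaddition a barrier of 11.9 kcal/mol in the gas phase. With the conductor-like model, acetonitrile lowers the barrier by 1.2 kcal/mol; toluene lowers it by 0.6 kcal/mol. With SMD, acetonitrile lowers the barrier by 2.4 kcal/mol; toluene lowers it by 1.3 kcal/mol. For acetonitrile SMD leaves the barrier 1.2 kcal/mol below the conductor-like model's, the larger of the two gaps between the models. The charges are IAO charges. The labelled atoms are C2, N3 and O9 of the nitrile oxide and C4 and C1 of the double bond as drawn: C2-C1 and O9-C4 form, C2-N3 drops to a double bond, and C1-C4 drops to a single bond. The labelled atoms bear 0.18 e less charge, whatever its sign, at the transition state than at the reactant end of the path. In every 100 steps computed alike whose labelled atoms bear over 0.10 e less charge, signs aside, at the transition state, acetonitrile in the conductor-like model lowers the barrier in 31, raises it in 31 and leaves it about the same in 38: this step belongs to the 31 with the lower barrier; in SMD acetonitrile lowers this step's barrier.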